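Put these two on the board for yourself: `[H]/N=[C:8](\N)[CH2:5][C:11](=[O:12])[NH2:4]>>[O:12]=[C:11]=[CH2:5].N=[C:8](N)[NH2:4]` is the first reaction, and `O=[C:14]1[NH:9]C[CH2:1][NH:2]1>>[H][H].[H]/[N:2]=[CH:1]/C[N:9]=[C:14]=O` is the second reaction. Read each of them atom by atom, and let the labels guide you.

Take the first reaction. What goes in? One molecule: an open chain of three carbons. At one end stands C8, the carbon of an amidine group, which carries an imine nitrogen with its hydrogen and an amino group. At the other end stands C11, the carbon of a primary amide group, which carries the oxygen O12 and the amino nitrogen N4. Between the two sits C5, a methylene carbon bonded to both.

Now follow N4, the atom that changes its partner. C11-N4 breaks, and N4 leaves the amide carbon. C8-N4 forms, and N4 arrives on the amidine carbon. C5-C8 breaks too, and that cuts the chain in two. C5-C11 rises to a double bond, and C11-O12 is drawn as a double bond on both sides of the arrow. Two bonds break here and one forms. In the calculation the transition state has C8, C5, C11 and N4 as a ring of four atoms, and C11-O12, a bond that changes, lies outside it.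

Now count the bonds to hydrogen in the reactant: one on the imine nitrogen, two on the amino group of the amidine, two on C5 and two on N4. That makes seven, and none of the seven stands among the bonds that change. Every hydrogen stays on the atom that held it at the start.

At the end you have two molecules where one went in. C5, C11 and O12 have become a ketene: a methylene end joined through C11 to the oxygen by two double bonds in a row. C8 has become the centre of guanidine, a carbon carrying three nitrogens: the imine nitrogen, the old amino group and N4. The amide group and the amidine group are both gone.

Each barrier is counted from the minimum at the reactant end of the path; all stand at ωB97M-V/def2-TZVP on geometries from B3LYP-D3(BJ)/def2-SVP in the gas phase. A frequency calculation at B3LYP-D3(BJ)/def2-SVP gives the zero-point and thermal terms; the temperature is 298.15 K. The first reaction's barrier in kcal/mol: electronic energy 87.4; with zero-point energy 84.6; enthalpy 84.3; free energy (harmonic, 1 atm) 85.6; free energy (low modes after Grimme, 1 M) 85.2.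

Turn now to the second reaction. It starts from a single ring of five atoms, a cyclic urea. C14 carries the carbonyl oxygen and is bonded to both ring nitrogens, N9 and N2. N9 is linked through a methylene group to C1, and C1 is bonded back to N2, which closes the ring. Each ring nitrogen bears one hydrogen and each of the two methylene carbons bears two. Count them and you reach six bonds to hydrogen.

Here hydrogen stands among the atoms that change. C1-H1 breaks, N9-H9 breaks, and H9-H1 forms, which takes two hydrogens out of the ring as dihydrogen. C14-N2 breaks as well, and the ring opens. That is three bonds broken and one formed. C1-N2 rises to a double bond, and N2 keeps its own hydrogen. C14-N9 rises to a double bond, and N9 keeps C14 with its oxygen. The methylene group between N9 and C1 stands outside every one of these changes. The optimised transition state has the reacting atoms in a ring of six: H9, H1, C1, N2, C14 and N9. Walk round that ring and every link you cross is a bond that changes.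

And what is there at the end that the ring did not hold? Dihydrogen, and one open chain with an imine at one end and an isocyanate at the other. Two molecules have come from one.

For the second reaction, in kcal/mol: 90.7 in electronic energy, 84.7 with zero-point energy, 84.4 as an enthalpy, 84.6 as a free energy (harmonic, 1 atm), 84.6 as a free energy (low modes after Grimme, 1 M).

Side by side on the board, in the second reaction a hydrogen is among the atoms whose bonds form or break, in the first reaction none is; both start from one molecule and end as more than one; the two are paired because their electronic barriers lie within 5.0 kcal/mol, their heavy atoms within three, they share no molecule and are not of one class.

Begin at the carbonyl carbon of each drawing. In the chain, C11 gives up N4 and ends as the central carbon of a ketene. In the ring, C14 gives up N2 and ends as the central carbon of an isocyanate. Each reaction ends with two double bonds in a row running out to an oxygen. From there the drawings part. The chain breaks a carbon-carbon bond, and the ring breaks none. The one new bond in the chain drawing joins a carbon to a nitrogen, and the one new bond in the ring drawing joins two hydrogens. The chain holds three nitrogens and the urea two. The ring of reacting atoms has four members in one drawing, with the oxygen outside it, and six in the other. Count the species on each left-hand side once more, and you stop at the amide in the first reaction and the urea in the second.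

From 1 atm to 1 M neither free-energy barrier moves: in each reaction one species becomes one saddle point. Apart from the standard state, the last step moves the first reaction's barrier by -0.4 and the second's by 0.0 kcal/mol: the low modes' treatment after Grimme.

The second reaction's barrier is the higher by 3.3 kcal/mol in electronic energy; in free energy (low modes after Grimme, 1 M) no more than 1.0 kcal/mol lies between the two. Zero-point energy changes the first reaction's barrier less the second's by +3.2, the step to enthalpy by 0.0, the step to free energy by +1.1 and the last step by -0.4 kcal/mol: +3.9 kcal/mol in all, from -3.3 kcal/mol in electronic energy to +0.6 kcal/mol in free energy (low modes after Grimme, 1 M); a plus raises the first reaction's barrier against the second's. Of the four steps zero-point energy moves the gap most; that step leads in 81 of every 100 pairs of this kind (a hydrogen at the changing bonds in one reaction alone; both from one molecule to more than one) drawn as this one is, computed alike, in which one step leads at all. Zero-point energy shifts the second reaction's barrier by -6.0 and the first reaction's by -2.8 kcal/mol; 3.2 kcal/mol lies between the two steps, and the lower one is the second reaction's.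

Look back at the urea ring: N9-H9 joins a hydrogen to the ring nitrogen N9, which stands between C14 and a methylene group. Above 2,500 cm-1 the first reaction has seven modes in the reactant and seven at the saddle point, the second six and four; in both the first count equals the number of bonds to hydrogen atoms; C1-H1 and N9-H9, the two bonds to hydrogen that break in the second reaction, stand beside two such modes that are missing at its saddle point; the first reaction has no bond to hydrogen that breaks and keeps every such mode. The modes above 2,500 cm-1 move the first reaction's barrier by +0.2 and the second's by -9.3 kcal/mol: the second reaction's part is the lower by 9.5 kcal/mol; all other modes together move the first's by -3.0 and the second's by +3.3 kcal/mol. For your own two drawings, as in 82 of 100 pairs of this kind, the reaction with a hydrogen among the atoms whose bonds form or break has the lower zero-point step; this share is counted over all pairs of the kind, and asks only which zero-point step is the lower. The modes above 2,500 cm-1 are the stretches of the bonds to hydrogen; in the second reaction the two bonds to hydrogen that break have no such stretch at the saddle point, and these stretches' zero-point energy comes off the barrier; all other modes together take back 6.3 kcal/mol of the 9.5 kcal/mol that the modes above 2,500 cm-1 put between the two zero-point steps.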